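`CN(c1ccccc1)[C@]12CCC[C@H](C1)C[C:2](=[O:1])C2.[RuH:4]<-1<-2<-3<-4<-56(<-[cH]7[c]5([cH]1[c]4(C)[cH]3[c]27C)C)<-[NH:3](C)CC[O]6`

The organic partner is a bridged bicyclic ketone, with a methyl(phenyl)amino group on a bridgehead carbon and the carbonyl, C2 with its oxygen O1, in one of the bridges. The drawing gives it no bond to ruthenium; it stands as a separate molecule beside the metal complex. Here is the step, that aminoketone with its ruthenium hydride catalyst: `CN(c1ccccc1)[C@]12CCC[C@H](C1)C[C:2](=[O:1])C2.[RuH:4]<-1<-2<-3<-4<-56(<-[cH]7[c]5([cH]1[c]4(C)[cH]3[c]27C)C)<-[NH:3](C)CC[O]6>>CN(c1ccccc1)[C@]12CCC[C@H](C1)C[C@H:2]([OH:1])C2.[Ru:4]<-1<-2<-3<-4<-56([O]CC[N:3]6C)<-[c]6([cH]5[c]4(C)[cH]3[c]2([cH]16)C)C`.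

The source of the coordinates and energies is a neural network potential named OrbMol v2. At the start and at the end the two drawn molecules form one complex. The ligands of Ru4 at the start include mesitylene and an amino alkoxide. The arene holds Ru4 side-on through its ring carbons, while the chelate holds it through N3 and an alkoxide oxygen, with an ethane bridge between them. H4 sits on Ru4 as a hydride, and H3 sits on N3, which also carries a methyl group. The change drawn is a transfer of two hydrogens, one from ruthenium and one from nitrogen, to a carbonyl group. In the drawing C2-H4 and O1-H3 form, and Ru4-H4 and N3-H3 break. The remaining steps of the cycle were not calculated. The drawn end holds a secondary alcohol at C2, next to a ruthenium complex with no hydride and with N3 as an amide nitrogen.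

How far along are H4 and H3 at the top of the barrier? Do they travel in one stretch, or does H4 go first? What does the climb cost, and where does the end sit against the start?

Now the shape, point by point. No bond lengths are given for the start and the end, as too few were checked. At the top of the barrier C2-H4 measures 1.22 Å, and Ru4-H4 is 1.92 Å at the top of the barrier. At the top of the barrier N3-H3 reads 1.14 Å, and O1-H3 measures 1.36 Å at the top of the barrier. O1-C2 is 1.33 Å at the top of the barrier, and Ru4-N3 measures 2.11 Å at the top of the barrier. At the top of the barrier the angle Ru4-H4-C2 comes to 155°, and the angle N3-H3-O1 measures 172° at the top of the barrier. The hydride still bridges metal and carbon at the saddle point, nearer to carbon, while the proton is on the move. A stop on the way, at an ion pair in which only the hydride has moved, is not ruled out by this method, and it would mean a second saddle point.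

OrbMol v2 aims to copy ωB97M-V/def2-TZVPD, and a small network taught at this level on similar steps corrected its electronic energies. Now for the energies. Barriers are counted from the first minimum, as gas-phase electronic energy. The step takes a climb of 17.6 kcal/mol to the saddle point. The start is one located arrangement of the partners, in one conformer, which need not be the lowest. The end lies at 0.0 kcal/mol against the start, which counts as level. The electronic energies contain no zero-point energy, and a hydrogen moves in this step.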